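Starting from `COC(=O)[N-:4][N+:8](C)=[CH2:9].NC(=O)[CH:3]=[CH2:7]>>COC(=O)[N:4]1[N:8](C)[CH2:9][C@H:3](C(N)=O)[CH2:7]1`, two bonds have to be made, C9-C3 and N4-C7, while C9-N8 drops to a single bond and C3-C7 drops to a single bond. Nothing leaves either molecule: every atom on the left stands on the right as well. The step drawn here, read from left to right, is a 1,3-dipolar cycloaddition of an azomethine imine to an alkene. The first molecule, `[CH2:9]=[N+:8](C)[N-:4]C(=O)OC`, is a short open chain. N4 carries the formal negative charge and a methoxycarbonyl group. N8, its neighbour, carries the formal positive charge and a methyl group, and it is double-bonded to C9, a methylene end with two hydrogens and nothing else on it. The second molecule, `[CH2:7]=[CH:3]C(N)=O`, is acrylamide: the double bond C3-C7 has a primary amide group and one hydrogen on C3, and C7 is a plain methylene end. The drawing also says which end meets which: the methylene end C9 goes to C3, the carbon with the amide group, and N4 goes to the methylene end C7. The transition state computed for this step has the shape endo, with acrylamide's carbonyl group s-cis to the double bond C3-C7. The product, `COC(=O)[N:4]1[CH2:7][C@@H:3](C(N)=O)[CH2:9][N:8]1C`, has one new five-membered ring, made of N4, N8, C9, C3 and C7. The formal charges on N4 and N8 are gone, each nitrogen keeps its group, and C3, now bearing its amide group between two ring methylenes, is a stereocentre.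

Barriers from the complex of the two partners, in electronic energy, in the gas phase, on geometries optimised at B3LYP-D3(BJ)/def2-SVP. A complex of the two molecules lies 10.6 kcal/mol below them at B3LYP-D3(BJ)/def2-SVP, and the saddle point 6.8 kcal/mol below them: counted from the separated molecules the barrier would be negative, so the barriers here count from the complex. One caution: in a basis of this size each partner borrows the other's basis functions once the two are close, which lowers the complex and the transition state by a few kcal/mol against the separated molecules (basis-set superposition). From B3LYP-D3(BJ)/def2-SVP to B3LYP-D3(BJ)/def2-TZVP this step's barrier goes from 3.8 kcal/mol to 6.0 kcal/mol: by +2.2 kcal/mol. The 133 steps of its class computed alike show +2.3 kcal/mol in the median for that change, eight of ten between +1.6 kcal/mol and +2.9 kcal/mol: this step lies inside that span. In eight of ten or more of these steps the class's median, added to the barrier at B3LYP-D3(BJ)/def2-SVP, gave the barrier at B3LYP-D3(BJ)/def2-TZVP to within 0.7 kcal/mol: on a next step of the class computed alike allow for that much. This step's own sum, 6.1 kcal/mol, misses its barrier at B3LYP-D3(BJ)/def2-TZVP by 0.1 kcal/mol: within the allowance; taken as it is, the barrier at B3LYP-D3(BJ)/def2-SVP misses that at B3LYP-D3(BJ)/def2-TZVP by 2.2 kcal/mol; this step is itself among the 133 steps counted.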